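`C[C:7](=O)[O:9]/[CH:1]=[CH:8]\[C:6](c1ccccn1)=[O:4]>>C[C:7](=O)[O:4]/[C:6](c1ccccn1)=[CH:8]\[CH:1]=[O:9]`

`COc1ccc([C:6](=[O:4])/[CH:8]=[CH:1]\[O:9][C:7](C)=O)cc1>>COc1ccc(/[C:6]([O:4][C:7](C)=O)=[CH:8]/[CH:1]=[O:9])cc1`

The two reactions shown share their class: either one, taken from left to right as drawn, is a 1,5-shift of an acyl group between the two oxygens of an enol ester of a 1,3-dicarbonyl compound.

The group on C6 is the single change: a 2-pyridyl ring in the 2-pyridyl member, a 4-methoxyphenyl ring in the 4-methoxyphenyl member. The left-hand side of each reaction is a ketone at C6, linked through C8 and C1 to O9, and O9 carries the acetyl group by way of its carbonyl carbon C7. The right-hand side of each is an aldehyde with C1 as its carbonyl carbon and O9 as its oxygen, and the acetyl group now stands on O4. For both members the bond changes are the same. The O4-C7 bond forms and the O9-C7 bond breaks. C6-C8 rises to a double bond, C1-O9 rises to a double bond, O4-C6 drops to a single bond and C8-C1 drops to a single bond. C6 is therefore one of the atoms whose bonds change, and the varied group sits directly on it on each side: on the ketone carbon on the left-hand side, and on the alkene carbon bearing O4 on the right-hand side. In the 2-pyridyl member, the ring nitrogen stands two bonds from C6. In the 4-methoxyphenyl member, the methoxy group is para to C6 on the ring, with its oxygen five bonds from C6.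

Right-hand side less left-hand side, taken between the reactant and the product, each at its lowest located minimum: that is either member's reaction energy; which member has the lower, that is the more negative, reaction energy is said only for differences above 1.0 kcal/mol; the four numbers rest on the structures optimised in the gas phase; the four reaction energies are electronic energies, computed at B3LYP-D3(BJ)/def2-SVP.

In the gas phase the 2-pyridyl member shows a reaction energy of 2.0 kcal/mol, the 4-methoxyphenyl member one of 0.8 kcal/mol: the 4-methoxyphenyl member is lower in reaction energy by 1.2 kcal/mol.

In a conductor-like polarizable continuum model of toluene, 2.3 kcal/mol is computed as the reaction energy of the 2-pyridyl member, 0.9 kcal/mol as that of the 4-methoxyphenyl member; the two differ by 1.4 kcal/mol, with the 4-methoxyphenyl member the lower.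

On paper, the 4-methoxyphenyl member's reaction forwards and the 2-pyridyl member's backwards add up to an exchange, whose energy is the 4-methoxyphenyl member's reaction energy less the 2-pyridyl member's.

On going from the gas phase to the conductor-like model of toluene the reaction energy of the 2-pyridyl member shifts by +0.3 kcal/mol, the one of the 4-methoxyphenyl member by +0.1 kcal/mol; the difference between the two changes by 0.2 kcal/mol, from -1.2 kcal/mol to -1.4 kcal/mol.

For this class the count runs over 292 pairs, which draw on 222 reactions: a reaction energy shifts by 0.1 kcal/mol in the median, a difference by 0.2 kcal/mol (sizes only); eight in ten differences change by 0.4 kcal/mol at most; for the 76 pairs that can be ranked in the gas phase, the ranking in the conductor-like model of toluene is the same in 63, reversed in none and too close to call in 13; that count includes this pair.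

For one more pair from the class, the difference in the conductor-like model of toluene can be put equal to the one in the gas phase, a rule that is off by 0.4 kcal/mol or less eight times out of ten; the lower member stays the lower in 63 of 76 pairs that can be ranked; in this class one reaction energy alone shifts no more than a difference changes: 0.1 kcal/mol against 0.2 kcal/mol in the median; what is measured is the change of medium, not the error of the continuum model.

This pair: a change of 0.2 kcal/mol in the difference, within the 0.4 kcal/mol that covers eight pairs in ten; in the gas phase as in the conductor-like model of toluene, the lower reaction energy belongs to the 4-methoxyphenyl member.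

How often such an estimate holds was counted on some computed cases of the class; for further cases it may hold less often.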